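A: What happens, bond by bond, when these two molecules react?

B: Let us begin with the drawing: `COC(=O)C[N+:4](=[CH2:8])[O-:3].CN(C)C(=O)[C:7]#[CH:9]>>COC(=O)C[N:4]1[CH2:8][CH:9]=[C:7](C(=O)N(C)C)[O:3]1`. In the molecule on the left, N4 carries a formal positive charge. It is double-bonded to C8, a bare methylene end, and single-bonded to O3, which carries a formal negative charge. The third group on N4 is a methylene arm leading to a methyl ester. In the other molecule, C9 carries one hydrogen beside its triple bond to C7, and C7 carries the dimethylamide group. Read along the chain C8, N4, O3: its two ends are the atoms that find new partners, and those partners are the two ends of the triple bond, C9 and C7.

Now look at the right-hand side. C8 is joined to C9 and O3 is joined to C7, so a ring of five atoms closes, running N4, C8, C9, C7, O3. Two new bonds form, C8-C9 and O3-C7. C8-N4 drops to a single bond, and C9-C7, drawn triple on the left, is drawn double in the ring. The dimethylamide group stays on C7, next to O3 in the ring, and the ester arm stays on N4.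

As drawn, from left to right, this step is a 1,3-dipolar cycloaddition of a nitrone to an alkyne.

Two questions stay open, and each gets its answer where the path reaches it. We need two conventions for the numbers. Unless something else is named, an energy here is an electronic energy at B3LYP-D3(BJ)/def2-SVP in the gas phase and a barrier is counted from the complex of the two partners. Also, by bond order is meant the Wiberg bond order in the IAO basis. The path runs in one stage.

Take the atom pairs C8 with C9 and O3 with C7. 1% of the way along the stretch of the path in which the bonds change, the electronic energy at B3LYP-D3(BJ)/def2-SVP in the gas phase lies 4.2 kcal/mol above the complex of the two partners; C8-C9 measures 2.65 Å (bond order 0.07), O3-C7 measures 2.58 Å (0.05).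

Do C8-C9 and O3-C7 change together, or one after the other? Along the path O3-C7 lags behind C8-C9. C8-C9 has made half of its change by 44% of the stretch of the path in which the bonds change, and O3-C7 has made half of its change by 62% of that stretch.

Where does the transition state lie? The transition state is reached at 35% of that stretch. Judged by how far the bond changes have come at the transition state, 29% on average (under 40% early, over 60% late), the transition state is early; the per cent of the stretch says where it lies on the way, which is another measure. The calculation gives a 10.9 kcal/mol barrier above the complex of the two partners, in electronic energy at B3LYP-D3(BJ)/def2-SVP in the gas phase for the climb to it. Beside it stands a 14.4 kcal/mol barrier above the complex of the two partners, in electronic energy at ωB97M-V/def2-TZVP//B3LYP-D3(BJ)/def2-SVP in the gas phase.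

Look again at C8-C9 and O3-C7. 35% of the way along the stretch of the path in which the bonds change, the electronic energy at B3LYP-D3(BJ)/def2-SVP in the gas phase lies 10.9 kcal/mol above the complex of the two partners; C8-C9 measures 2.13 Å (bond order 0.37), O3-C7 measures 2.27 Å (0.24).

From the point at 35% of that stretch the energy has 55.4 kcal/mol yet to fall to the minimum at the product end of the path. The step has a reaction energy of -44.5 kcal/mol between the minima at the two ends of the path, in electronic energy at B3LYP-D3(BJ)/def2-SVP in the gas phase.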